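The bonds to make and break in `COC(=O)[C:5](C)=[N+:3]=[N-:1].N#C[C:2]#[C:7]C#N>>COC(=O)[C@:5]1(C)[N:3]=[N:1][C:7](C#N)=[C:2]1C#N` are these: C5-C2 and N1-C7 have to form, joining the two ends of the diazo unit to the two alkyne carbons, and no bond has to break entirely.

As drawn, from left to right, this step is a 1,3-dipolar cycloaddition of a diazo compound to an alkyne.

What are the two molecules on the left? The diazo compound has C5 as its carbon end. C5 carries a methyl group and a methyl ester group, and a double bond joins it to N3, which is joined by a second double bond to N1. N3 bears a positive formal charge and N1 a negative one. Its partner is an alkyne with the triple bond C2-C7, and each of these two carbons carries a cyano group.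

What stands on the right? One molecule with a ring of five atoms, running C5, N3, N1, C7, C2 and back to C5. C5-N3 drops to a single bond. C2-C7 is a double bond on this side. N3 and N1 carry no formal charge here.

What has C5 become? Its four neighbours are now all different: the methyl group, the ester group, N3 and C2. The product is drawn with one defined configuration at this carbon.

By reaction energy is meant the difference between the separate, relaxed molecules of the two sides; the geometries come from B3LYP-D3(BJ)/def2-SVP and stay the same at both levels; all energies are electronic energies in the gas phase.

At B3LYP/def2-SVP this step's reaction energy is -33.9 kcal/mol; at B3LYP-D3(BJ)/def2-SVP it is -42.3 kcal/mol: a shift of -8.4 kcal/mol.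

Within the class, over 479 counted steps, the median shift is -7.3 kcal/mol and eight of ten fall between -9.5 kcal/mol and -5.5 kcal/mol; this step is among those counted and lies inside that span.

Given a further step of the class, its reaction energy at B3LYP/def2-SVP less 7.3 kcal/mol stands for the one at B3LYP-D3(BJ)/def2-SVP; 2.2 kcal/mol is the margin, that span's farthest reach from its median; it is the shift's spread that the margin measures: how near either level comes to the true value is another matter.

This step by the rule: -33.9 kcal/mol less 7.3 kcal/mol comes to -41.2 kcal/mol; at B3LYP-D3(BJ)/def2-SVP the calculation gives -42.3 kcal/mol, 1.1 kcal/mol away, inside the margin. For steps much like this one the more reliable ωB97M-V/def2-TZVP puts the reaction energy about 7 kcal/mol lower than B3LYP-D3(BJ)/def2-SVP does, which would make it about -49 kcal/mol for this step.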